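`Br[C:3]#[CH:8].Br[B:9](Br)[Br:7]>>Br/[C:3](=[CH:8]/[Br:7])[B:9](Br)Br`

`CC(C)(C)[C:3]#[CH:8].Br[B:9](Br)[Br:7]>>CC(C)(C)/[C:3](=[CH:8]/[Br:7])[B:9](Br)Br`

The two reactions drawn here belong to one class: read from left to right, each is a haloboration of an alkyne, boron and the halogen adding to one side over four centres.

One thing differs between the two drawings: the group on C3, a bromine atom in the bromo member and a tert-butyl group in the tert-butyl member. In the bromo member the alkyne is bromoethyne. In the tert-butyl member it is a terminal alkyne whose C3 is bonded to the quaternary carbon of the tert-butyl group, which carries three methyl groups. In both, C3 is triple-bonded to C8, and C8 is the terminal carbon with its one hydrogen. The other molecule is boron tribromide in both members: B9 carries three bromines, and one of them is labelled Br7. Two bonds form, C3-B9 and C8-Br7, and one breaks, B9-Br7. Br7 thereby passes from boron to C8. The C3-C8 triple bond is drawn as a double bond in the product. The changed group sits directly on C3, an atom that gains a bond to boron, and next to C8, which gains the bond to Br7. Each product is an alkene: C3 carries its group and B9 with two bromines, C8 carries hydrogen and Br7, and B9 and Br7 stand on the same side of the double bond.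

No lower barrier is named where the two lie within 1.0 kcal/mol; no structure is optimised anew in the solvent model: the geometries are the gas-phase ones; the zero of both barriers is the separated molecules; all barriers here are electronic energies from one level, B3LYP-D3(BJ)/def2-SVP.

The bromo member comes to a barrier of 14.0 kcal/mol in the gas phase, the tert-butyl member to one of 10.2 kcal/mol, a gap of 3.8 kcal/mol with the tert-butyl member as the lower.

In a conductor-like polarizable continuum model of toluene, the bromo member has a barrier of 12.2 kcal/mol and the tert-butyl member one of 8.5 kcal/mol; the gap is 3.7 kcal/mol, and the lower barrier is the tert-butyl member's.

Set against the gas phase, the conductor-like model of toluene moves the bromo member's barrier by -1.8 kcal/mol and the tert-butyl member's by -1.7 kcal/mol: the gap (the tert-butyl member's barrier less the bromo member's) goes from -3.8 kcal/mol to -3.7 kcal/mol and so moves by 0.1 kcal/mol.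

Taking the counted pairs of the class together, 50 pairs of 59 reactions, the sizes of the moves have these medians: 1.9 kcal/mol for a barrier, 0.2 kcal/mol for a gap; for eight of ten gaps the move is 1.0 kcal/mol or less; of the 34 pairs with a called gap in the gas phase the order is the same in the conductor-like model of toluene for 32, the other way round for none and too close to call for 2; the class's count takes in this pair too.

Where a further pair of the class comes in, what the gap is in the gas phase serves as the estimate in the conductor-like model of toluene, and eight of ten stay within 1.0 kcal/mol of that; the barriers themselves move at least twice as far: 1.9 kcal/mol in the median against 0.2 kcal/mol; these numbers are on the change of medium alone, not on how true the continuum model is.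

Worked on this pair: a move of 0.1 kcal/mol, within the allowance of 1.0 kcal/mol; the order of the two holds, with the tert-butyl member the lower in the gas phase as in the conductor-like model of toluene.

How often such an estimate holds was counted on some computed cases of the class; for further cases it may hold less often.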